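My eye goes to the bond that forms and the bond that breaks. `[Pd+:3]<-1(<-[P:2](CCC[P:6]1(C)C)(C)C)[C@H:4](C(=O)OC)[CH2:5]c1c(-c2c(cc(F)cc2F)F)n(cn1)-c1ccc(cc1)OC>>[PdH+:3]<-1<-2(<-[CH:4](=[CH:5]1c1ncn(-c3ccc(OC)cc3)c1-c1c(cc(F)cc1F)F)C(OC)=O)<-[P:2](CCC[P:6]2(C)C)(C)C` By the drawing, Pd3-H5 forms, and C5-H5 breaks; C5 joins Pd3 as part of the bound alkene. What happens here is the loss of a beta hydrogen from a cationic palladium alkyl to the metal. Arrows in the drawing mark atoms through which ligands lend electrons to the metal, and arrows from neighbouring carbons stand for one side-on hold. The origin of both geometries and energies is a neural network potential, OrbMol v2. At the start Pd3 bears bis(dimethylphosphino)propane. It is not drawn, but at the start H5 and C5 are already held by Pd3, an agostic contact. I also read an ester on C4 and, on C5, an imidazole ring that carries a trifluorophenyl ring and a methoxyphenyl ring.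

The forecaster saw the drawing, the kind of step and a note on the starting form, and no number. It reasoned that the C5-H5 bond already leaned onto the metal in a cation, so much of the cost of the climb had been paid and only a short slide of H5 from C5 onto Pd3 remained. It judged the barrier low, mostly the price of finishing the cleavage of C5-H5. It weighed the new alkene: the electron-rich metal could give back into it and the ester made it a better acceptor, yet that ester also weakened its donation to the cationic centre, and the crowded aryl groups added some strain. It saw the new hydride forced opposite a phosphorus, P6 or P2, a poor seat because both hold the metal strongly, and it took the agostic alkyl to be somewhat more stable than the hydride alkene form, so it called the step mildly uphill. An uphill step, it reasoned, put the saddle point late, near the finish, with Pd3-H5 almost formed and C5-H5 well stretched.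

Now the numbers. OrbMol v2 was fitted to ωB97M-V/def2-TZVPD; a small network taught at that level on like steps corrected the electronic energies. The complex is a cation with one charge, treated without a counterion. Barriers start from the starting form, in gas-phase electronic energy, where nothing else is named. I find a saddle point 5.4 kcal/mol above the start in electronic energy. The path was followed from a single starting conformer. On the barrier in electronic energy the forecaster offered 6.0 kcal/mol, which is 0.6 kcal/mol too high. Counted from the start, the final form is 2.8 kcal/mol higher in electronic energy. For the end minus the start in electronic energy the guess stood at 4.0 kcal/mol, 1.2 kcal/mol too high. I take 3.6 kcal/mol as the free energy of activation at 298 K and one atmosphere (low modes treated after Grimme) next. The thermal terms stem from the uncorrected potential. In free energy at 298 K, end minus start is 2.1 kcal/mol. Zero-point energy is not part of the electronic energies, and a hydrogen moves in this step. In one direction, forward or back, the barrier is near the error of the method.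

Where does H5 sit? At the top Pd3-H5 is 1.59 Å, at the finish 1.57 Å. The guess of 1.60 Å for Pd3-H5 at the saddle turned out 0.01 Å too long. How far has it left C5? C5-H5 runs from 1.17 Å at the outset to 1.72 Å at the top. The forecast of 1.48 Å for C5-H5 in the transition structure ended up 0.24 Å too short. I follow both carbons on the metal. Pd3-C5 is 2.34 Å at the outset and 2.29 Å at the top. Pd3-C4 measures 2.16 Å at the top, against 2.05 Å at the outset and 2.28 Å at the finish. I check the link between them. C4-C5 stands at 1.41 Å at the top, against 1.50 Å at the outset and 1.37 Å at the finish. I turn to the phosphorus arms. At the top Pd3-P2 measures 2.32 Å; it is 2.24 Å at the outset and 2.36 Å at the finish. Pd3-P6 is 2.33 Å at the outset, 2.27 Å at the top and 2.23 Å at the finish. At the outset the angle C4-Pd3-P2 is 96°, at the top 94°, at the finish 90°. On Pd3, C4 lies opposite P6 at the start and the former H5 opposite P2 at the end; rearranged forms were not computed. At the end the two groups on the bound alkene stand on opposite sides of the double bond. The other steps of the cycle were left out.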